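Look at the drawing before anything else, and ask which groups sit on or next to the reacting atoms. Here is the bromo member: `Br[C:7]([CH:8]=[CH2:6])=[CH2:2].c1coc(C[CH:5]=[O:3])c1>>Br[C:7]1=[CH:8][CH2:6][C@@H:5](Cc2ccco2)[O:3][CH2:2]1`. The aldehyde `[O:3]=[CH:5]Cc1ccco1` brings C5 and O3, and the diene brings its two ends, C6 and C2. Two bonds form, C6-C5 and C2-O3, and the product holds a ring of six atoms with O3 in it.

What changes between the two members? Only the group on C7. The methylsulfonyl member carries that group where the bromine stood: `[CH2:6]=[CH:8][C:7](=[CH2:2])S(C)(=O)=O`. C7 itself forms no new bond. You will find it directly beside C2, and C8 stands between it and C6. The aldehyde stays the same throughout.

What would you expect from the structures alone? The forecaster reasoned that the aldehyde carbonyl would be a poor partner and that the reaction would lean on electron density in the diene. It reasoned that bromine would withdraw weakly and return density through its lone pairs. It thought the methylsulfonyl group would pull density hard out of the diene and leave C6 a worse nucleophile toward C5. That group should also stand in the way of the new bond at C2, where a single bromine atom would offer less hindrance. The forecaster concluded that the bromo member would have the lower barrier. The forecaster judged that an aldehyde without strong activation and a group on no forming carbon would keep the difference limited.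

The level is ωB97M-V/def2-TZVP//B3LYP-D3(BJ)/def2-SVP in the gas phase, the energies are given in electronic energy and a barrier is counted from the separated molecules, unless something else is named. On the direction of the effect, the blind forecast that the bromo member would have the lower barrier does not hold: the barrier in electronic energy above the separated molecules at ωB97M-V/def2-TZVP//B3LYP-D3(BJ)/def2-SVP in the gas phase for the methylsulfonyl member, 18.0 kcal/mol, is lower than that for the bromo member, 23.6 kcal/mol. The blind forecast of 2.0 kcal/mol for the gap by which the bromo member would lie below the other, both barriers taken in electronic energy above the separated molecules at ωB97M-V/def2-TZVP//B3LYP-D3(BJ)/def2-SVP in the gas phase, came out 7.6 kcal/mol too large. Going from one member to the other, the barrier in electronic energy above the separated molecules at ωB97M-V/def2-TZVP//B3LYP-D3(BJ)/def2-SVP in the gas phase of the methylsulfonyl member lies 5.6 kcal/mol below that of the bromo member.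

Now open up each transition state. The group stands beside C2. The next bond to ask about is C2-O3. C2-O3 at the transition state of the bromo member, 2.01 Å, is longer than that bond at the transition state of the methylsulfonyl member, 1.92 Å. And C6-C5, at the other end of the diene? C6-C5 at the transition state of the bromo member, 2.04 Å, is shorter than that bond at the transition state of the methylsulfonyl member, 2.12 Å.

How far has each bond come? For this and for the charges, bond orders are Wiberg bond orders in the IAO basis and charges are IAO charges, at B3LYP-D3(BJ)/def2-SVP. C2-O3 and C6-C5 are about equally far along at the transition state of the methylsulfonyl member, and the transition state is central in both members. On the carbonyl oxygen you find O3 with a charge of -0.43 e at the transition state of the bromo member, beside O3 with a charge of -0.41 e at the transition state of the methylsulfonyl member. The two members are about the same in the charge on C6, the charge on C2 and the charge on C5, all at the transition state.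

Where does the step end? The reaction energy in electronic energy between the separate, relaxed molecules of the two sides at ωB97M-V/def2-TZVP//B3LYP-D3(BJ)/def2-SVP in the gas phase for the bromo member, -30.7 kcal/mol, and that for the methylsulfonyl member, -30.7 kcal/mol, are about the same. The method that gave the geometries has its own pair of barriers: the barrier in electronic energy above the separated molecules at B3LYP-D3(BJ)/def2-SVP in the gas phase for the methylsulfonyl member, 11.3 kcal/mol, is lower than that for the bromo member, 18.5 kcal/mol.

Does the barrier go along with the C2-O3 distance at the transition state?

In this pair the lower barrier in electronic energy above the separated molecules at ωB97M-V/def2-TZVP//B3LYP-D3(BJ)/def2-SVP in the gas phase goes with the shorter C2-O3 distance at the transition state.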